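As drawn, `Fc1cccc([C:7]#[N+:9][S-:2])c1.CC(C)(C)[C:4]#[CH:8]>>CC(C)(C)[c:4]1[c:7](-c2cccc(F)c2)[n:9][s:2][cH:8]1` puts a phenyl ring on C7, with a fluorine meta to C7, and a tert-butyl group on C4, while C8 bears one hydrogen. As drawn, from left to right, this step is a 1,3-dipolar cycloaddition of a nitrile sulfide to an alkyne. The nitrile sulfide `Fc1cccc([C:7]#[N+:9][S-:2])c1` holds an open chain of three atoms, C7, N9 and S2, with a triple bond between C7 and N9 and a single bond between N9 and S2. N9 carries a formal positive charge and S2 a formal negative charge. The phenyl ring is attached to C7 through a single bond. The alkyne `[CH:8]#[C:4]C(C)(C)C` is terminal: C4 and C8 are joined by a triple bond, C4 bears the tert-butyl group, and C8 bears the terminal hydrogen. The two ends of the alkyne differ, so two orientations of the reactants can be drawn. In the one drawn here, the carbon end of the chain meets the alkyne carbon with the tert-butyl group, and the sulfur end meets the alkyne carbon with the hydrogen. Two bonds form in the same step: C7-C4 forms and S2-C8 forms. C7-N9 and C4-C8 are triple bonds as drawn in the reactants, and neither stays a triple bond. No bond breaks as drawn, and every atom of both reactants ends up in the product. The product `CC(C)(C)[c:4]1[cH:8][s:2][n:9][c:7]1-c1cccc(F)c1` is an isothiazole, with a new five-membered ring of S2, N9, C7, C4 and C8 in which sulfur is bonded to nitrogen. C7 now bears the fluorinated phenyl ring, the adjacent C4 the tert-butyl group, and C8 its hydrogen, and the formal charges on N9 and S2 are gone. Electronic energies in the gas phase, barriers from the separated molecules; both levels on geometries from B3LYP-D3(BJ)/def2-SVP. From B3LYP/def2-SVP to B3LYP-D3(BJ)/def2-SVP this step's barrier goes from 22.2 kcal/mol to 12.2 kcal/mol: by -10.0 kcal/mol. Its class, 298 steps computed alike, has a median of -8.1 kcal/mol for that change, with eight of ten from -10.0 kcal/mol to -6.1 kcal/mol: this step lies at the lower edge of that span. Add the class's median to a barrier at B3LYP/def2-SVP: in eight of ten or more of these steps the sum lay within 2.0 kcal/mol of the barrier at B3LYP-D3(BJ)/def2-SVP; on a next step of the class allow for as much. For this step too the sum came within the allowance: 14.1 kcal/mol, 1.9 kcal/mol from its barrier at B3LYP-D3(BJ)/def2-SVP.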